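`F[C:7]1(CC2CCC2)[N:6]=[N:1]1`

Fluorine and a cyclobutylmethyl group sit on the reacting carbon C7 in `F[C:7]1(CC2CCC2)[N:6]=[N:1]1>>F[C:7]CC1CCC1.[N:6]#[N:1]`. The step drawn here, read from left to right, is a loss of dinitrogen from a diazirine to a carbene. The reactant `F[C:7]1(CC2CCC2)[N:6]=[N:1]1` holds a three-membered ring of C7, N6 and N1, drawn with a double bond between the two nitrogen atoms and a single bond from each nitrogen to C7. C7 has four bonds: two in the ring, one to fluorine and one to a methylene carbon. That methylene carbon carries a cyclobutane ring. Both ring bonds at C7 break: C7-N6 and C7-N1 are lost. N6-N1 rises to a triple bond, and N6 and N1 end as the separate dinitrogen molecule `N#N`. C7 in the carbene `F[C]CC1CCC1` now bears two substituents, fluorine and the methylene carbon, and has no bond to nitrogen. Both barriers start from the reactant at its lowest located minimum; B3LYP-D3(BJ)/def2-SVP is the level of geometries, harmonic frequencies and energies alike; the gas is ideal, 1 atm, 298.15 K; in this class one molecule passes through the saddle point. To the electronic barrier are added the changes in zero-point energy and thermal enthalpy and the entropy term, which is minus the temperature times the change in entropy. The electronic barrier of this step, 35.6 kcal/mol, becomes 33.5 kcal/mol in free energy: the correction amounts to -2.1 kcal/mol. 106 steps counted for the class: a median correction of -2.3 kcal/mol, four in five between -3.0 kcal/mol and -1.3 kcal/mol; this step's correction lies inside that range. The class's lesson for a further step: electronic barrier less 2.3 kcal/mol for the barrier in free energy; a margin of 1.0 kcal/mol covered at least four in five counted steps. For this step the median correction gives 33.3 kcal/mol, the computed barrier 33.5 kcal/mol: a gap of 0.2 kcal/mol, inside the margin.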